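Let us put both partners on the board and read what hangs on the reacting atoms. The first is `CC[C:4](C)=[N+:5]=[N-:9]`. Its carbon C4 carries an ethyl group and a methyl group and is drawn with a double bond to N5, which bears the formal positive charge; the terminal N9 bears the formal negative charge. The second partner is `CO[CH:1]=[CH2:6]`. Here C1 carries the methoxy group and one hydrogen, and C6 is a plain methylene end. The product is `CC[C@:4]1(C)[N:5]=[N:9][CH2:6][C@H:1]1OC`, a ring of five atoms as drawn, with C4 and C1 both turned into stereocentres.

Now we go through the bonds. C4-C1 forms, joining the carbon with the two alkyl groups to the carbon with the methoxy group. N9-C6 forms, joining the terminal nitrogen to the methylene end. C4-N5 drops to a single bond, and C1-C6 drops to a single bond as well. At the transition state the reacting atoms C4, N5, N9, C6 and C1 make up a ring of five atoms.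

What do we want to know? Where along the path does the transition state lie? How high is it? Do the bond changes come in one stage or in several? And how long are the two new bonds at chosen points on the way?

We need two conventions on the board. On energies, barriers are counted from the complex of the two partners; unless something else is named they are given in electronic energy, in the gas phase, at B3LYP-D3(BJ)/def2-SVP. On bonding, by bond order is meant the Wiberg bond order in the IAO basis.

We start on the reactant side and look at the two gaps, the one between the carbons and the one between nitrogen and carbon. In the calculation, 23% into the stretch of the path in which the bonds change, the electronic energy at B3LYP-D3(BJ)/def2-SVP in the gas phase stands at 15.4 kcal/mol above the complex of the two partners; C4-C1 is 2.42 Å long (bond order 0.15), N9-C6 is 2.44 Å long (0.14).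

Next we ask for the saddle point itself. Following the computed path onward, the transition state comes at 42% of the stretch of the path in which the bonds change. As a verdict on its position, judged by how far the bond changes have come, the transition state is early. For its height, the path's own level gives a barrier in electronic energy above the complex of the two partners at B3LYP-D3(BJ)/def2-SVP in the gas phase that comes to 19.5 kcal/mol. A single-point energy on the same geometries yields a barrier in electronic energy above the complex of the two partners at ωB97M-V/def2-TZVP//B3LYP-D3(BJ)/def2-SVP in the gas phase that comes to 21.2 kcal/mol.

Then the question of stages. Here along the path the bonds change in one stage. We can also mark where each new bond passes its midpoint: C4-C1 reaches half of its change at 50% of the stretch of the path in which the bonds change, and N9-C6 reaches half of its change at 54% of that stretch.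

What remains is the product end of the stretch. There we look again at the same two distances in the closing ring, and at where the energy stands against our zero. On the computed path, 99% into the stretch of the path in which the bonds change, the electronic energy at B3LYP-D3(BJ)/def2-SVP in the gas phase stands at 15.0 kcal/mol below the complex of the two partners; C4-C1 is 1.65 Å long (bond order 0.90), N9-C6 is 1.61 Å long (0.92).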